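The bonds to be made and broken carry their atom labels in the reaction as drawn, `N#Cc1cccc([C:5]#[N+:6][O-:3])c1.C/[CH:2]=[CH:4]/C=O>>C[C@@H:2]1[O:3][N:6]=[C:5](c2cccc(C#N)c2)[C@H:4]1C=O`. As drawn, from left to right, this step is a 1,3-dipolar cycloaddition of a nitrile oxide to an alkene.

Two bonds are new on the product side, C5-C4 and O3-C2. One reactant, `N#Cc1cccc([C:5]#[N+:6][O-:3])c1`, is a benzene ring with two groups in a meta relation: a cyano group and a nitrile oxide group. In the nitrile oxide group, C5 is attached to the ring and joined by a triple bond to N6. N6 carries a formal positive charge and is singly bonded to O3, which carries a formal negative charge. The other reactant, `C/[CH:2]=[CH:4]/C=O`, is crotonaldehyde. Its carbons C2 and C4 share a double bond, and each of them bears one hydrogen. C2 also bears a methyl group and C4 an aldehyde group, and these two groups are drawn trans across the double bond.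

The product, `C[C@@H:2]1[O:3][N:6]=[C:5](c2cccc(C#N)c2)[C@H:4]1C=O`, is one neutral molecule containing a ring of five atoms, which runs C2, O3, N6, C5, C4 and back to C2. In this ring, C4-C2 drops to a single bond, and C5-N6 is drawn as a double bond where the reactant has a triple bond. Neither N6 nor O3 carries a formal charge on this side, and no bond drawn between two atoms on the reactant side is gone. C2 and C4 are stereocentres in the product, each drawn with a defined configuration.

One set of geometries, optimised at B3LYP-D3(BJ)/def2-SVP, serves both levels; the comparison is of electronic energies in the gas phase; reaction energies are differences between the separate, relaxed molecules of the two sides. For this step the calculation gives a reaction energy of -40.2 kcal/mol at B3LYP-D3(BJ)/def2-SVP and of -34.9 kcal/mol at B3LYP-D3(BJ)/def2-TZVP, a shift of +5.3 kcal/mol. For this class (1,539 counted steps), the median shift is +4.4 kcal/mol and eight of ten fall between +3.3 kcal/mol and +5.6 kcal/mol; this step is among those counted and lies inside that span. For a further step of this class, add 4.4 kcal/mol to its reaction energy at B3LYP-D3(BJ)/def2-SVP to estimate the one at B3LYP-D3(BJ)/def2-TZVP, usually to within 1.2 kcal/mol, as far as that span reaches from the median; such a margin covers the move from one level to the other and says nothing of the error left at the second. Worked on this step, -40.2 kcal/mol plus 4.4 kcal/mol makes -35.8 kcal/mol, where B3LYP-D3(BJ)/def2-TZVP gives -34.9 kcal/mol, 0.9 kcal/mol away, inside the margin.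

How often such an estimate holds was counted on some computed cases of the class; for further cases it may hold less often.

This step's reaction energy is better taken from ωB97M-V/def2-TZVP, which on the same geometries gives -47.1 kcal/mol.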